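`C/[C:5](C1OCCO1)=[S+:9]\[O-:7].C[C:3]#[C:4]Br>>C[C@:5]1(C2OCCO2)[S:9][O:7][C:3](C)=[C:4]1Br`

`C/[C:5](CC#N)=[S+:9]\[O-:7].C[C:3]#[C:4]Br>>C[C@@:5]1(CC#N)[S:9][O:7][C:3](C)=[C:4]1Br`

The pair shown is made of two reactions of a single class: from left to right as drawn, a 1,3-dipolar cycloaddition of a sulfine (a thiocarbonyl oxide) to an alkyne each time.

Same in the 1,3-dioxolan-2-yl member and the cyanomethyl member: the alkyne on the left-hand side, with a methyl group on C3 and bromine on C4, and the sulfine unit, where C5 is double-bonded to S9 and S9 carries O7. Formal charges sit on that unit, plus on S9 and minus on O7. Each right-hand side is a single uncharged molecule holding a ring of five atoms, running C5, S9, O7, C3, C4. New on the right: C5-C4 and O7-C3, the two bonds that form. No connection between atoms is gone. C5-S9 drops to a single bond, and C4-C3 is triple on the left and double on the right.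

The changed group is the substituent on C5 next to its methyl group. In the 1,3-dioxolan-2-yl member it is a ring joined through the carbon between its two oxygens. In the cyanomethyl member it is joined through a methylene carbon, with the cyano group one carbon away from C5. On both sides of each reaction the group sits directly on C5, an atom whose bonds change.

The same structures, optimised at B3LYP-D3(BJ)/def2-SVP, are used for both kinds of energy, and the harmonic frequencies come from that level; the four reaction energies are computed at B3LYP-D3(BJ)/def2-SVP for the gas phase; either member's reaction energy is a difference between the separate, relaxed molecules of the two sides: right-hand side less left-hand side; a difference of 1.0 kcal/mol or less is too close to call; above that, the lower reaction energy is the more negative or less positive one; zero-point correction means adding, for each molecule, the energy that its harmonic vibrations keep at absolute zero.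

Taken in electronic energy, the reaction energy is -69.4 kcal/mol in the 1,3-dioxolan-2-yl member's case and -67.2 kcal/mol in the cyanomethyl member's; the difference comes to 2.2 kcal/mol, and the lower value belongs to the 1,3-dioxolan-2-yl member.

The 1,3-dioxolan-2-yl member has a reaction energy of -65.6 kcal/mol in the zero-point-corrected energy, the cyanomethyl member one of -63.5 kcal/mol: the 1,3-dioxolan-2-yl member is lower in reaction energy by 2.1 kcal/mol.

The cyanomethyl member's reaction energy less the 1,3-dioxolan-2-yl member's equals the energy of an exchange on paper, in which the cyanomethyl member's reaction runs forwards and the 1,3-dioxolan-2-yl member's backwards.

As the kind of energy changes, the 1,3-dioxolan-2-yl member's reaction energy shifts by +3.8 kcal/mol, the cyanomethyl member's by +3.7 kcal/mol; the difference was +2.2 kcal/mol and becomes +2.1 kcal/mol: a change of 0.1 kcal/mol.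

In this class, where 566 pairs of 461 reactions are counted, a pair's difference changes by a median of 0.2 kcal/mol, against 4.3 kcal/mol for a reaction energy alone, both as sizes; in eight pairs out of ten the change is 0.3 kcal/mol or less; 435 pairs can be ranked in electronic energy, and in the zero-point-corrected energy the ranking is unchanged in 422, reversed in none and lost, as too close, in 13; this pair is part of that count.

For a pair of the class that was not counted, no correction is applied: the difference in electronic energy is taken over in the zero-point-corrected energy, and eight times out of ten that misses by 0.3 kcal/mol or less; of the 435 ranked pairs the ranking survives in 422; single reaction energies are shifted at least twice as much, 4.3 kcal/mol against 0.2 kcal/mol in the median; the counts compare one setting with the other and give no verdict on the harmonic treatment.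

This pair: a change of 0.1 kcal/mol in the difference, within the 0.3 kcal/mol that covers eight pairs in ten; and the 1,3-dioxolan-2-yl member keeps the lower reaction energy from electronic energy to the zero-point-corrected energy.

How often such an estimate holds was counted on some computed cases of the class; for further cases it may hold less often.

A basis as small as def2-SVP describes oxidised sulfur poorly. With the geometries unchanged, a better level, ωB97M-V/def2-TZVP, gives electronic reaction energies of -59.0 kcal/mol for the 1,3-dioxolan-2-yl member and -57.3 kcal/mol for the cyanomethyl member.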